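Let us begin with what the forecaster has on the board: the structures, the bonds that change, the level, the medium and the question. The computed numbers stay hidden from it. Here is the reaction as drawn: `C1CC1[NH2+:4][BH3-:9].C1C[C:1](=[O:2])C1>>C1CC1[NH:4][BH2:9].C1C[CH:1]([OH:2])C1`. On the left, N4 carries H4 and a cyclopropyl group, and B9 carries H9. On the right, the former H9 sits on C1 and the former H4 sits on O2. C1 belongs to a four-membered ring. The step drawn here, read from left to right, is a transfer of two hydrogens from an amine borane to a carbonyl group. Partner A is `[BH3-:9][NH2+:4]C1CC1`, which bears N4, H9, H4 and B9, and partner B is `[O:2]=[C:1]1CCC1`, which bears C1 and O2. On the board we mark H4-O2 and H9-C1 as the bonds that form, and H4-N4 and B9-H9 as the bonds that break, while C1-O2 drops to a single bond.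

The forecaster pictured H9 and H4 leaving partner A in one movement. The forecaster thought the cyclopropyl group on N4 would make H4 a little less acidic and slow its transfer. It also expected the four-membered ring to make C1 a good acceptor for H9, and it reasoned that these two effects should roughly cancel. The forecaster concluded that the barrier should stay at the height of an ordinary transfer of this type in the gas phase, and it guessed a single figure for it. The forecaster reasoned that the transition state should sit centrally because the step would run downhill yet would have to stretch two strong bonds at once. It guessed one length for B9-H9 and one for H9-C1 at that point, and it expected the new bond to be still long there.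

Now we turn to the calculation, and first to the convention: unless the sentence names something else, read every energy as electronic energy with zero-point energy at B3LYP-D3(BJ)/def2-TZVP on geometries from B3LYP-D3(BJ)/def2-SVP in the gas phase and every barrier as measured from the complex of the two partners. Overall the calculation gives a reaction energy of -8.4 kcal/mol between the minima at the two ends of the path, in electronic energy with zero-point energy at B3LYP-D3(BJ)/def2-TZVP//B3LYP-D3(BJ)/def2-SVP in the gas phase. For the climb itself, the barrier in electronic energy with zero-point energy above the complex of the two partners in the gas phase, always with the saddle point and the minima on both sides as optimised at B3LYP-D3(BJ)/def2-SVP, comes to 12.2 kcal/mol at B3LYP-D3(BJ)/def2-SVP, 16.1 kcal/mol at B3LYP/6-31G(d), 13.8 kcal/mol at M06-2X/6-311+G(d,p), 9.1 kcal/mol at PBE0-D3(BJ)/def2-SVP and 13.7 kcal/mol at B3LYP-D3(BJ)/def2-TZVP. The blind forecast of 21.0 kcal/mol for the barrier in electronic energy with zero-point energy above the complex of the two partners at B3LYP-D3(BJ)/def2-TZVP//B3LYP-D3(BJ)/def2-SVP in the gas phase was 7.3 kcal/mol too high.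

What does the new shape cost each partner? The electronic distortion energy of partner A at B3LYP-D3(BJ)/def2-SVP in the gas phase, 19.9 kcal/mol, is larger than that of partner B, 16.8 kcal/mol. Against that cost stands an electronic interaction energy of -36.7 kcal/mol between the two distorted partners at the transition state at B3LYP-D3(BJ)/def2-SVP in the gas phase. The saddle point carries a single imaginary frequency of 598i cm-1.

One more convention before we look inside that structure: by bond order is meant the Wiberg bond order in the IAO basis, by charge the IAO charge, at B3LYP-D3(BJ)/def2-SVP. Charge crosses between the partners: partner A has given up 0.26 e of charge at the transition state, and partner B has taken up 0.26 e of charge at the transition state. How far has each bond come? At H9, B9-H9 has covered 48% of the way to its product bond order at the transition state, and H9-C1 has covered 45% of the way to its product bond order. At H4, H4-O2 has covered 30% of the way to its product bond order, and H4-N4 has covered 29% of the way to its product bond order. Over all four, the four forming and breaking bonds have made 38% of their change in bond order on average. The blind forecast that the transition state would be central does not hold: this is an early transition state. Along the path the bonds change in one stage.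

Now we look at H9 itself. On the boron side, the optimised structure has a B9-H9 distance of 1.23 Å at the reactant end of the path and a B9-H9 distance of 1.37 Å at the transition state. The forecast of 1.38 Å for B9-H9 was 0.01 Å too long, which counts as a hit. On the carbon side, we read an H9-C1 distance of 1.11 Å at the product end of the path and an H9-C1 distance of 1.37 Å at the transition state. The forecast of 1.42 Å for H9-C1 was 0.05 Å too long, which counts as a hit.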